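`O=C1O[C@H](CC[CH2:8][N:4]2[CH2:3][CH2:6][CH:1]([CH2:2]O)[CH2:5][CH2:7]2)c2ccccc21`

Next to the moving part sit a hydroxymethyl group, attached through C2 at C1, and a chain of methylene groups, attached through C8 at N4, which runs out to a lactone fused to a benzene ring. The full structure is `O=C1O[C@H](CC[CH2:8][N:4]2[CH2:3][CH2:6][CH:1]([CH2:2]O)[CH2:5][CH2:7]2)c2ccccc21`. The ring C3-C6-C1-C5-C7-N4 is a piperidine with its substituents at opposite ends: C1 carries C2 and a hydrogen, and N4 carries C8 as its only substituent outside the ring. The lactone and the benzene ring stand well away from it, at the far end of the chain. The motion is a piperidine ring leaving its chair. The drawing gives the connections between atoms and leaves the shape of the ring open. The neural network potential OrbMol v2 provided both energies and geometries. Which chair does the path leave, and where do C2 and C8 stand in it? What form does the ring reach? Does N4 change its pyramidal shape on the way, and how deep does the ring pucker become? The chair is the one in which C2 on C1 is equatorial and C8 on N4 is axial. The path starts from this chair, which need not be the lower one. A chair stands at the start and a boat-like form at the end. The sum of the three bond angles at N4 is about 335° in the chair, 337° at the saddle point and about 335° in the boat-like form. In the chair the ring's puckering amplitude is 0.54 Å, at the saddle point 0.56 Å, in the boat-like form 0.70 Å. The potential imitates ωB97M-V with def2-TZVPD. What does this step of the ring cost in energy? The scale is gas-phase electronic energy, from the first minimum. The ring passes a saddle point 8.6 kcal/mol above the start. The path was followed from a single starting conformer. The walk ends in a shallow basin with a return barrier of 2.5 kcal/mol. Counted from the start, the final form is 6.1 kcal/mol higher. The step stops short of the opposite chair, which was not calculated.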